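`C=[C:8]=[CH:1][C:6](N)(N)[OH:11]>>C=[C:8]([OH:11])[CH:1]=[C:6](N)N` is the first reaction, and `NC([N:10]=[O:5])[CH2:12]O>>N[C@@H]1[N@H+:10]([O-:5])[C@H:12]1O` is the second reaction. Between the allene whose hydroxyl group moves along its carbon chain and the nitroso compound that closes a ring of three atoms, how do the two barriers stand against each other, in electronic energy and in free energy?

The starting material of the first reaction is an allene. Its chain begins at a terminal methylene group, whose carbon is double-bonded to C8, and C8 is double-bonded in turn to C1. C1 bears a hydrogen and is joined by a single bond to C6. C6 is a saturated carbon with four single bonds: to C1, to two amino groups and to the hydroxyl oxygen O11.

Now the oxygen moves. C6-O11 breaks and C8-O11 forms, and the hydroxyl group passes from C6 to C8, with O11 keeping its hydrogen. In the same step C8-C1 drops to a single bond and C6-C1 rises to a double bond. One bond forms, one breaks, and two change their order. At the transition state the reacting atoms C8, C1, C6 and O11 form a ring of four atoms.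

What stands at the end is a diene. The terminal methylene group is still double-bonded to C8, C8 now bears the hydroxyl group, a single bond leads from C8 to C1, and C1 is double-bonded to C6. C6 keeps both amino groups. The two adjacent double bonds of the allene are gone, and the two double bonds of the product are separated by a single bond. Neither side of the drawing holds a ring or a formal charge. The hydrogens sit on the methylene end, on C1, on the amino nitrogens and on O11, and each stays on its atom.

The starting material of the second reaction is an open chain too. A central carbon bears an amino group, a hydrogen, the nitroso group made of N10 and O5, and the carbon C12. C12 carries a hydroxyl group and two hydrogens, and one of these is H12.

Here the hydrogen H12 itself moves. C12-H12 breaks, N10-H12 forms and C12-N10 forms. H12 passes from C12 to N10, and N10 becomes bonded to C12 in the same step. N10-O5 drops to a single bond. Two bonds form, one breaks, and one changes its order. At the transition state three of the four named atoms form a ring, and a bond that changes lies outside it.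

The product holds a ring of three atoms: the carbon with the amino group, N10 and C12. The ring nitrogen N10 bears the former H12 and O5, with a formal positive charge on N10 and a formal negative charge on O5. C12 keeps its hydroxyl group and its other hydrogen, and the carbon with the amino group keeps its own hydrogen. The nitrogen-oxygen double bond of the start is gone.

Side by side, the drawings share a few things. Each starting material is an open chain with amino and hydroxyl groups, and in each a double bond of the start gives way to a single bond. They part in what moves and in what is built. The first reaction moves a hydroxyl group between two carbons, keeps an open chain and ends with no charges in the drawing. The second reaction moves a hydrogen from carbon to nitrogen, closes a ring and ends with two formal charges of opposite sign. The first reaction carries two amino groups on one carbon, the second reaction a single amino group.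

For the hydroxyl shift on the allene and the ring closure of the nitroso compound as a pair, in the second reaction a hydrogen is among the atoms whose bonds form or break, in the first reaction none is; both start from one molecule and end as one; the two are paired because their electronic barriers lie within 5.0 kcal/mol, their heavy atoms within three, they share no molecule and are not of one class.

Each barrier is counted from the minimum at the reactant end of the path; all stand at ωB97M-V/def2-TZVP on geometries from B3LYP-D3(BJ)/def2-SVP in the gas phase. Zero-point and thermal terms come from a frequency calculation at B3LYP-D3(BJ)/def2-SVP, at 298.15 K.

The first reaction's barrier in kcal/mol: electronic energy 46.4; with zero-point energy 44.8; enthalpy 44.4; free energy (harmonic, 1 atm) 45.8; free energy (low modes after Grimme, 1 M) 45.5.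

From electronic energy to free energy, the second reaction's barrier in kcal/mol reads 46.7 (electronic energy), 43.8 (zero-point energy added), 43.3 (enthalpy), 44.7 (free energy, harmonic, 1 atm), 44.4 (free energy, low modes after Grimme, 1 M).

A move of the standard state from 1 atm to 1 M changes neither free-energy barrier: one species goes in and one saddle point comes out in each reaction. What is left of the last step once the standard state is set aside, about -0.3 in the first reaction and about -0.4 kcal/mol in the second, is the low modes' treatment after Grimme.

In electronic energy the two barriers lie within 1.0 kcal/mol of each other; in free energy (low modes after Grimme, 1 M) the first reaction's is the higher by 1.1 kcal/mol.

Zero-point energy gives +1.3, the step to enthalpy +0.1, the step to free energy 0.0 and the last step 0.0 kcal/mol to the first reaction's barrier less the second's: in sum +1.4 kcal/mol, from -0.3 kcal/mol in electronic energy to +1.1 kcal/mol in free energy (low modes after Grimme, 1 M); a plus raises the first reaction's barrier against the second's.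

The largest of the four parts is that of zero-point energy; among pairs of this kind (a hydrogen at the changing bonds in one reaction alone; both from one molecule to one) chosen as this one is, computed alike, in which one step leads at all, it is that step in 74 of every 100.

Zero-point energy shifts the second reaction's barrier by -2.9 and the first reaction's by -1.6 kcal/mol; the lower of the two steps is the second reaction's.

In the second reaction as drawn, C12-H12 sits on the carbon that carries the hydroxyl group, beside the carbon with the amino group and the nitroso group, and it breaks.

The drawings show eight bonds to hydrogen at the start of the first reaction and six at the start of the second.

Above 2,500 cm-1 the first reaction has eight modes in the reactant and eight at the saddle point, the second six and five; in both the first count equals the number of bonds to hydrogen atoms; C12-H12, the one bond to hydrogen that breaks in the second reaction, stands beside one such mode that is missing at its saddle point; the first reaction has no bond to hydrogen that breaks and keeps every such mode.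

Of the two zero-point steps the modes above 2,500 cm-1 give +0.5 in the first reaction and -4.1 kcal/mol in the second, the lower in the second reaction; all other modes together give -2.1 in the first and +1.2 kcal/mol in the second.

In this pair, as in 79 of 100 of its kind, the lower zero-point step is that of the reaction with a hydrogen among the atoms whose bonds form or break; here every pair of the kind is counted, whichever step leads, and only the two zero-point steps are compared.

Stretches of bonds to hydrogen make up the modes above 2,500 cm-1; the second reaction's saddle point has one such stretch fewer than the reactant, that of the bond to hydrogen that breaks, and that stretch's zero-point energy comes off the barrier; the modes above 2,500 cm-1 put 4.6 kcal/mol between the two zero-point steps, and all other modes together close 3.3 kcal/mol of that gap again.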